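`c1n[cH:9][n:2][n:4][cH:5]1.CC(C)(c1ncco1)[C:6]#[CH:7]`

We have two bonds to make, C5-C6 and C9-C7, and two to break, C5-N4 and N2-C9, in `c1n[cH:9][n:2][n:4][cH:5]1.CC(C)(c1ncco1)[C:6]#[CH:7]>>CC(C)(c1ncco1)[c:6]1[cH:5]cn[cH:9][cH:7]1.[N:4]#[N:2]`. Let us read the left side slowly. The six-membered ring of `c1[cH:5][n:4][n:2][cH:9]n1` holds three nitrogen atoms. In that ring C5 is bonded to N4, C9 is bonded to N2, and N4 and N2 are neighbours. The alkyne `[CH:7]#[C:6]C(C)(C)c1ncco1` offers C6, which carries the carbon with two methyl groups and the five-membered ring, and C7, which carries a hydrogen. So C5 takes up C6, C9 takes up C7, and N4 and N2 are cut out of the ring as a pair. On the right we write a new six-membered ring with one nitrogen atom, `CC(C)(c1ccncc1)c1ncco1`, and dinitrogen, `N#N`. We optimise the saddle point and the minima on both sides at B3LYP-D3(BJ)/def2-SVP in gas phase, and every other level on our board is a single point on those geometries.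

As drawn, from left to right, this step is a Diels-Alder reaction of a triazine or pyridazine with an alkyne in which dinitrogen leaves in the same kinetic step. From the saddle point the path followed at this level leads down to the aromatic ring and dinitrogen and passes the bicyclic adduct's geometry without stopping at a minimum.

How high is the saddle point above the separated molecules? What energy does the whole step carry, and what does each level give for these two quantities? Our convention for the board comes now: unless the sentence names something else, read every energy as electronic energy at B3LYP-D3(BJ)/def2-SVP in the gas phase and every barrier as measured from the separated molecules. We start at the geometry's own level, with a barrier of 17.7 kcal/mol at B3LYP-D3(BJ)/def2-SVP in the gas phase, in electronic energy, above the separated molecules. Across the whole step we write a reaction energy of -100.7 kcal/mol at B3LYP-D3(BJ)/def2-SVP in the gas phase, in electronic energy, between the separate, relaxed molecules of the two sides.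

Now we keep the geometries and change the basis set alone, which brings us a barrier of 21.1 kcal/mol at B3LYP-D3(BJ)/def2-TZVP//B3LYP-D3(BJ)/def2-SVP in the gas phase, in electronic energy, above the separated molecules. For the whole step we note a reaction energy of -99.2 kcal/mol at B3LYP-D3(BJ)/def2-TZVP//B3LYP-D3(BJ)/def2-SVP in the gas phase, in electronic energy, between the separate, relaxed molecules of the two sides. Set against B3LYP-D3(BJ)/def2-SVP, B3LYP-D3(BJ)/def2-TZVP//B3LYP-D3(BJ)/def2-SVP raises the barrier, counted from the separated molecules, by 3.4 kcal/mol; both barriers are in electronic energy in the gas phase.

Next on the board goes a barrier of 26.9 kcal/mol at B3LYP/6-31G(d)//B3LYP-D3(BJ)/def2-SVP in the gas phase, in electronic energy, above the separated molecules. Beside it we write a reaction energy of -95.6 kcal/mol at B3LYP/6-31G(d)//B3LYP-D3(BJ)/def2-SVP in the gas phase, in electronic energy, between the separate, relaxed molecules of the two sides. Set against B3LYP-D3(BJ)/def2-SVP, B3LYP/6-31G(d)//B3LYP-D3(BJ)/def2-SVP raises the barrier, counted from the separated molecules, by 9.2 kcal/mol; both barriers are in electronic energy in the gas phase.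

We hold on to that basis set and turn to a second functional, and there we find a barrier of 18.5 kcal/mol at M06-2X/6-31G(d)//B3LYP-D3(BJ)/def2-SVP in the gas phase, in electronic energy, above the separated molecules. The whole step now carries a reaction energy of -102.2 kcal/mol at M06-2X/6-31G(d)//B3LYP-D3(BJ)/def2-SVP in the gas phase, in electronic energy, between the separate, relaxed molecules of the two sides. Set against B3LYP-D3(BJ)/def2-SVP, M06-2X/6-31G(d)//B3LYP-D3(BJ)/def2-SVP moves the barrier, counted from the separated molecules, by 0.8 kcal/mol: the two values count as about the same; both barriers are in electronic energy in the gas phase.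

A last functional, with a basis set of its own, completes the board, and we enter a barrier of 22.2 kcal/mol at ωB97X-D/6-311+G(d,p)//B3LYP-D3(BJ)/def2-SVP in the gas phase, in electronic energy, above the separated molecules. Its entry for the whole step is a reaction energy of -102.0 kcal/mol at ωB97X-D/6-311+G(d,p)//B3LYP-D3(BJ)/def2-SVP in the gas phase, in electronic energy, between the separate, relaxed molecules of the two sides. Set against B3LYP-D3(BJ)/def2-SVP, ωB97X-D/6-311+G(d,p)//B3LYP-D3(BJ)/def2-SVP raises the barrier, counted from the separated molecules, by 4.5 kcal/mol; both barriers are in electronic energy in the gas phase.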